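`N#C[C:3]1=[CH:2]C[CH:7]=[CH:1]1.C[CH:9]=[O:5]`

Before any number is trusted, it must be clear what is being counted. The bonds change in a ring of six atoms at the saddle point: C7, C1, C3, C2, O5 and C9. Four of them come from the cyclopentadiene `N#C[C:3]1=[CH:2]C[CH:7]=[CH:1]1`, which carries a cyano group on C3, and the other pair is the carbonyl group of `C[CH:9]=[O:5]`, with a methyl group on C9. The product is `C[C@@H:9]1[C@H:7]2C[C@H:2]([C:3](C#N)=[CH:1]2)[O:5]1`.

What has to happen can be read off these structures. C7-C9 forms and C2-O5 forms, two new bonds that tie the aldehyde across the ends of the diene. C7-C1 drops to a single bond, C3-C2 drops to a single bond, and C1-C3 rises to a double bond. C9-O5 drops to a single bond. The approach is endo.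

A barrier is a number only once its conventions are fixed. For everything below, the level is B3LYP-D3(BJ)/def2-SVP in the gas phase and the energies are given in electronic energy, unless something else is named; a barrier is counted from the separated molecules. The saddle point and the minima on both sides were optimised at this level alone; each other level is a single point on those structures.

How high is the climb at the geometry's own level, and what do the other two levels make of it? In answer, with the saddle point and the minima on both sides kept as optimised at B3LYP-D3(BJ)/def2-SVP, the barrier in electronic energy above the separated molecules in the gas phase comes to 18.1 kcal/mol at B3LYP-D3(BJ)/def2-SVP, 18.0 kcal/mol at M06-2X/6-31G(d) and 20.8 kcal/mol at ωB97X-D/def2-SVP.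

What does the step return once both bonds are made? At the geometry's own level the computed structures yield a reaction energy in electronic energy between the separate, relaxed molecules of the two sides at B3LYP-D3(BJ)/def2-SVP in the gas phase that comes to -9.7 kcal/mol. Next stands a reaction energy in electronic energy between the separate, relaxed molecules of the two sides at M06-2X/6-31G(d)//B3LYP-D3(BJ)/def2-SVP in the gas phase that comes to -16.5 kcal/mol. The third level brings a reaction energy in electronic energy between the separate, relaxed molecules of the two sides at ωB97X-D/def2-SVP//B3LYP-D3(BJ)/def2-SVP in the gas phase that comes to -14.2 kcal/mol.

How far does the barrier of this one saddle point differ from level to level? For the first of the single points, in electronic energy in the gas phase, the change from B3LYP-D3(BJ)/def2-SVP to M06-2X/6-31G(d)//B3LYP-D3(BJ)/def2-SVP moves the barrier, counted from the separated molecules, by 0.0 kcal/mol, which counts as about the same. For the second, in electronic energy in the gas phase, the change from B3LYP-D3(BJ)/def2-SVP to ωB97X-D/def2-SVP//B3LYP-D3(BJ)/def2-SVP raises the barrier, counted from the separated molecules, by 2.8 kcal/mol.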